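The forecaster saw the structures, the bonds that change, the level and the medium, and it saw no length, no charge and no energy from the calculation. The step as drawn is `CO[C:1]1=[CH:8][C@@H:2](CC#N)[C:9]1=O>>CO[C:1](/[CH:8]=[CH:2]/CC#N)=[C:9]=O`. The left side is a four-membered ring. Its atoms are C1, C8, C2 and C9. C1 carries the methoxy group and shares the ring double bond with C8, C2 carries the cyanomethyl group, and C9 is the ring carbonyl carbon. On the right the ring is open. C9-C2 breaks, C8-C2 rises to a double bond, C1-C8 drops to a single bond and C9-C1 rises to a double bond. That leaves C9 as the ketene carbon, bound to its oxygen and to C1, and the alkene between C8 and C2 is drawn trans.

The step drawn here, read from left to right, is an electrocyclic ring opening of a cyclobutenone to a vinylketene.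

The forecaster pictured one concerted torsion of the ring. It expected the methoxy group on C1 to make the reorganization of the electrons a little easier. The forecaster judged that the cyanomethyl group would do little to the energy. The forecaster expected a barrier a little under that of an unsubstituted cyclobutenone because of the methoxy group. The forecaster expected the breaking bond at the saddle point to be stretched well beyond a single bond. The ring should not yet be flat and open. The forecaster expected the saddle point to sit near the middle of the path.

Now to the optimised structure. The saddle point in the calculation has a single imaginary frequency of 497i cm-1. The breaking bond starts at a C9-C2 distance of 1.56 Å at the reactant end of the path and reaches a C9-C2 distance of 2.19 Å at the transition state. The forecast of 2.10 Å for C9-C2 came out 0.09 Å too short, which counts as a hit.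

On the electron side, bond orders are Wiberg bond orders in the IAO basis and charges are IAO charges, at B3LYP-D3(BJ)/def2-SVP. The breaking bond appears as C9-C2 with a bond order of 0.39 at the transition state. The three other changing bonds appear as C9-C1 with a bond order of 1.28, C8-C2 with a bond order of 1.37 and C1-C8 with a bond order of 1.36. At the two ends of the breaking bond, C9 carries a charge of 0.34 e on C9 at the reactant end of the path and a charge of 0.32 e on C9 at the transition state. Its partner C2 carries a charge of -0.14 e on C2 at the reactant end of the path and a charge of -0.19 e on C2 at the transition state. How far has the breaking bond come? C9-C2 stands at 62% of its change in bond order. Along the path the bonds change in one stage. As for where the saddle point stands on the path, the blind forecast that the transition state would be central does not hold: the saddle point is late.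

That leaves the energies. Energies are given in electronic energy at ωB97M-V/def2-TZVP//B3LYP-D3(BJ)/def2-SVP in the gas phase, unless something else is named, and a barrier is counted from the minimum at the reactant end of the path. The step as a whole carries a reaction energy of 12.7 kcal/mol in electronic energy between the minima at the two ends of the path at ωB97M-V/def2-TZVP//B3LYP-D3(BJ)/def2-SVP in the gas phase. For the climb to the saddle point, the calculation gives a barrier in electronic energy above the minimum at the reactant end of the path at ωB97M-V/def2-TZVP//B3LYP-D3(BJ)/def2-SVP in the gas phase that comes to 33.0 kcal/mol. The blind forecast of 28.0 kcal/mol for the barrier in electronic energy above the minimum at the reactant end of the path at ωB97M-V/def2-TZVP//B3LYP-D3(BJ)/def2-SVP in the gas phase came out 5.0 kcal/mol too low.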